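`[CH2:4]=[N+:8]=[N-:3].C[C:1](C1CC1)=[CH2:6]>>C[C@:1]1(C2CC2)[N:3]=[N:8][CH2:4][CH2:6]1`

`[CH2:4]=[N+:8]=[N-:3].C[C:1]([N+](=O)[O-])=[CH2:6]>>C[C@@:1]1([N+](=O)[O-])[N:3]=[N:8][CH2:4][CH2:6]1`

As drawn, from left to right, either reaction is a 1,3-dipolar cycloaddition of a diazo compound to an alkene.

The single change between the two structures is the group on C1 of the alkene, an atom that gains a bond: the cyclopropyl member carries a cyclopropyl ring there, joined through a ring carbon, and the nitro member carries a nitro group, joined through its nitrogen. The partner in both members is diazomethane, in which the carbon C4 is joined to the central nitrogen N8, and N8 to the terminal nitrogen N3. In each alkene, the methylene end C6 is double-bonded to C1, which also bears a methyl group. Two bonds form, C4-C6 and N3-C1. C4-N8 drops to a single bond, and C6-C1 drops to a single bond. Each product is a five-membered ring of C1, N3, N8, C4 and C6 with a nitrogen-nitrogen double bond, and its C1 bears the methyl group and the member's own group.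

Both media use one set of geometries, optimised in the gas phase; both members' barriers are counted from the separated molecules; no lower barrier is named where the two lie within 1.0 kcal/mol; all barriers here are electronic energies from one level, B3LYP-D3(BJ)/def2-SVP. In the gas phase, the cyclopropyl member has a barrier of 13.6 kcal/mol and the nitro member one of 5.6 kcal/mol; the nitro member's is the lower by 8.0 kcal/mol. The barriers in a conductor-like polarizable continuum model of acetonitrile are 14.5 kcal/mol for the cyclopropyl member and 3.5 kcal/mol for the nitro member; the gap is 11.0 kcal/mol, and the lower barrier is the nitro member's. The cyclopropyl member's barrier moves by +0.9 kcal/mol from the gas phase to the conductor-like model of acetonitrile, the nitro member's by -2.1 kcal/mol; taken as the nitro member's barrier less the cyclopropyl member's, the gap is -8.0 kcal/mol in the gas phase and -11.0 kcal/mol in the conductor-like model of acetonitrile, a move of 3.0 kcal/mol. Across 120 counted pairs of 137 reactions in this class, a gap moves by 0.5 kcal/mol in the median where a barrier moves by 0.8 kcal/mol (sizes alone), and by 1.1 kcal/mol or less in eight pairs of ten; of the 100 pairs whose gap is called in the gas phase, the order in the conductor-like model of acetonitrile is the same in 95, the reverse in none and too close to call in 5; the count takes in this pair too. With a further pair of the class in view, the gap in the gas phase stands for the gap in the conductor-like model of acetonitrile, give or take 1.1 kcal/mol in eight cases of ten; the barriers themselves move somewhat further: 0.8 kcal/mol in the median against 0.5 kcal/mol, less than twice as far; these numbers leave aside how near the continuum model comes to the truth. With 3.0 kcal/mol, the move of this pair's gap lies beyond the allowance of 1.1 kcal/mol; the pair's order holds: the nitro member has the lower barrier in the gas phase and in the conductor-like model of acetonitrile.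

How often such an estimate holds was counted on some computed cases of the class; for further cases it may hold less often.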